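Question: how far along its path does the saddle point of the step below lie, how does that go with the reaction energy, and does this step go with its class?

The groups at the reacting atoms can be read off the reaction as drawn, `Fc1cccc(/[CH:1]=[CH:4]/[CH2:6][SiH3:9])c1>>Fc1cccc([C@H:1]([CH:4]=[CH2:6])[SiH3:9])c1`. On the left, C1 carries a phenyl ring and one hydrogen, and a double bond joins it to C4. C4 carries one hydrogen and is bonded to C6. C6 is a methylene carbon bonded to C4 and Si9, and Si9 carries three hydrogens. The phenyl ring is a six-membered ring of carbons with one fluorine on it, meta to the ring carbon that holds C1. That fluorine sits on the ring and on none of the reacting atoms. On the right, C1 carries the same phenyl ring, one hydrogen, the silyl group and C4. These are four different groups, and the structure is drawn with one defined configuration at C1. C4 carries one hydrogen and a double bond to C6, and C6 is a terminal methylene end. Both sides hold the same atoms, so the two structures are isomers.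

The step drawn here, read from left to right, is a 1,3-silyl shift of an allylsilane.

Four bonds change in this step, all of them among C1, C4, C6 and Si9. The bond Si9-C1 forms. The bond Si9-C6 breaks. C6-C4 rises to a double bond, and C4-C1 drops to a single bond. So one bond forms, one breaks, and two change their order. The bond from C1 to the phenyl ring stays as drawn, and no hydrogen passes from one atom to another. Silicon stands on C6 on the left and on C1 on the right, and C4, in the middle of the three-carbon chain, is bonded to silicon on neither side. Seen from C1, an alkene carbon bearing the phenyl ring becomes a saturated carbon with four groups. Seen from C6, a saturated carbon bearing silicon becomes the end of an alkene. Of the three carbons, C1 alone bears a group other than hydrogen and the chain partners, and that group is the phenyl ring. Si9 keeps its three hydrogens on both sides.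

A bond's progress is the share made of its change in Wiberg bond order from end to end of the path; the energies, electronic, in the gas phase, at B3LYP-D3(BJ)/def2-SVP, count from the minimum at the reactant end of the path. The barrier comes to 47.9 kcal/mol, the reaction energy to +6.4 kcal/mol. The saddle point has Si9-C1 at 2.35 Å (bond order 0.24) and Si9-C6 at 2.42 Å (bond order 0.21). There the two forming and breaking bonds have come 52% of their way on the mean; in its class, 45 steps computed alike, the median is 52% and eight of ten lie between 50% and 54%: this step lies inside that span. Of these steps the half with a reaction energy of +4.2 kcal/mol or under has its saddle points at a median of 51%, the other half at 53%: in this class the bonds have come less far at the saddle points of the less uphill steps; this step is of the more uphill half. From class to class: of the 116 classes computed alike, the third whose median reaction energies are the most downhill (-107.7 kcal/mol to -31.9 kcal/mol) has its classes' saddle points at a median of 27%, the middle third 40%, the third at the uphill end (-6.0 kcal/mol to +37.8 kcal/mol) 51%; this step's class, at +4.2 kcal/mol, is of the last third; for related steps textbooks know this direction, the more downhill the earlier the saddle point, as the Hammond postulate. Over the steps of this step's class the bond in Si9-C1's place is the further along at the saddle point in 0 of every 100, the one in Si9-C6's place in 100; in 0 the two are level or no call can be made; in this step Si9-C6 is the further along. Eight of ten or more of the steps of this step's class keep within 2 points of its median; allow for as much on a next step of the class; less far the less uphill that next step is.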